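`C#[C:6][C:5](=C)[C:9](N)=[O:3]`

Note to self, reading the groups off the structures: C5 carries three things as drawn, an ethynyl group through C6, a methylene end through a double bond, and the amide carbon C9. C9 bears an amino group and the carbonyl oxygen O3. The step, with the reacting atoms labelled: `C#[C:6][C:5](=C)[C:9](N)=[O:3]>>C#[C:6][O:3][C:9](N)=[C:5]=C`. Steps of two public data sets, computed anew, with the same pattern of forming, breaking and order-changing bonds between the same elements make up its class.

The reactant is an acrylamide with an ethynyl group on its alpha carbon, and that alpha carbon is C5. The amide is a primary one, with its nitrogen bearing two hydrogens. The alkyne is terminal: C6 is bonded to C5 and joined by the triple bond to a carbon that bears one hydrogen. O3 has a single neighbour, C9, in the reactant. Reading along the connections gives an open chain of four atoms, O3, C9, C5, C6, with O3 and C6 as its two ends. One molecule goes in and one comes out, with the same atoms in both, and neither structure carries a formal charge.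

Four bonds change, all within that chain. C6-O3 forms and joins the two ends. C5-C6 breaks. C9-O3 drops to a single bond, and C9-C5 rises to a double bond. At the saddle point the reacting atoms form a ring of four atoms. The triple bond stays as drawn, the amino group stays on C9, the methylene end stays on C5, and no hydrogen changes its atom.

The product is an allene: C5 now bears two double bonds, one to C9 and one to the methylene carbon, and the new link puts the ethynyl group on O3, which now bridges C9 and C6.

Counted from the minimum at the reactant end of the path: electronic energies, gas phase, geometries from B3LYP-D3(BJ)/def2-SVP throughout. This step's barrier is 89.9 kcal/mol at B3LYP/def2-SVP and 90.7 kcal/mol at B3LYP-D3(BJ)/def2-SVP: it moves by +0.8 kcal/mol. That move has a median of +0.3 kcal/mol in its class (241 steps computed alike) and runs from -0.4 kcal/mol to +0.7 kcal/mol in eight of ten: this step lies over the upper end of that span. Between B3LYP/def2-SVP and B3LYP-D3(BJ)/def2-SVP the class's median move is small, +0.3 kcal/mol: on a next step of this class computed alike it is the allowance that counts: 0.7 kcal/mol around the barrier at B3LYP/def2-SVP with the median added, as in eight of ten or more of these steps. On this step itself 89.9 kcal/mol with the median added gives 90.2 kcal/mol, 0.5 kcal/mol from the 90.7 kcal/mol at B3LYP-D3(BJ)/def2-SVP: within that allowance; that allowance is the span's longer side: a step can lie beyond the nearer end of the span and within the allowance; with nothing added the two barriers lie 0.8 kcal/mol apart; this step is itself among the 241 steps counted.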